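The forecaster could see the structures, the bonds that change, the level and the medium. It could see no number of the calculation.

What is drawn? The reaction is `CCC[C:2]#[N+:4][S-:7].C[C:6](CC#N)=[CH2:9]>>CCC[C:2]1=[N:4][S:7][CH2:9][C@@:6]1(C)CC#N`. The step drawn here, read from left to right, is a 1,3-dipolar cycloaddition of a nitrile sulfide to an alkene. Partner A is `CCC[C:2]#[N+:4][S-:7]`, which bears C2, N4 and S7, and partner B is `[CH2:9]=[C:6](C)CC#N`, which bears C6 and C9. C2 carries a propyl group and sits next to N4, which links it to S7. C6 bears a methyl group and a cyanomethyl group, and C9 is a methylene end. Two bonds form, C2-C6 and S7-C9, while C2-N4 drops from a triple to a double bond and C6-C9 drops to a single bond. The product holds a five-membered ring. The propyl group and the cyano group stand outside the drawn bond changes.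

What barrier should this pair have? The forecaster pictured the dipole along C2, N4 and S7 with a nucleophilic sulfur end and an electrophilic carbon end. The forecaster reasoned that the cyanomethyl group would have only a mild effect on the barrier because its withdrawing pull would act inductively from one carbon away. It reasoned that the methyl group would help sulfur attack C9. The forecaster expected a cost as well from bringing C6 up to the propyl-bearing C2. From these points the forecaster inferred one figure for the barrier.

How long should the forming bonds be at the transition state? The forecaster reasoned that the large and polarizable sulfur would form the longer partial bond to C9 because a sulfur-carbon bond would be long even at equilibrium. It expected a shorter partial bond at C2-C6. The forecaster reasoned that the substituents on C6 would stabilise partial positive character there, though this is probably wrong for the cyanomethyl group, which withdraws electrons.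

Where on the path should the saddle point lie? The forecaster pictured an early transition state because both forming bonds would still be long and the ring would still be far from its final geometry.

What does the calculation make of the saddle point? The optimised structure has a single imaginary frequency of 368i cm-1, and the path runs in one stage. In that motion, of the stretching of the two forming bonds in the imaginary mode, C2-C6 makes up 75%, and of the stretching of the two forming bonds in the imaginary mode, S7-C9 makes up 25%.

The carbon-carbon contact comes next. The saddle point has C2-C6 at 2.29 Å at the transition state. The forecast of 2.20 Å for C2-C6 is 0.09 Å shorter than the calculated value and counts as a hit. The finished ring has C2-C6 at 1.54 Å at the product end of the path.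

Then the contact at sulfur. Here the optimised structure shows S7-C9 at 2.64 Å at the transition state. The forecast of 2.55 Å for S7-C9 is 0.09 Å shorter than the calculated value and counts as a hit. In the finished ring stands S7-C9 at 1.84 Å at the product end of the path.

Which way does charge pass between the molecules? Bond orders are Wiberg bond orders in the IAO basis and charges are IAO charges, at B3LYP-D3(BJ)/def2-SVP. The separate molecules have the HOMO of partner A at -5.7 eV at B3LYP-D3(BJ)/def2-SVP and the HOMO of partner B at -7.4 eV at B3LYP-D3(BJ)/def2-SVP. Of the two frontier pairings, the gap from the HOMO of partner A to the LUMO of partner B at B3LYP-D3(BJ)/def2-SVP, 5.6 eV, is smaller than the gap from the HOMO of partner B to the LUMO of partner A at B3LYP-D3(BJ)/def2-SVP, 7.1 eV. At the saddle point itself, partner A has given up 0.06 e of charge at the transition state, and partner B has taken up 0.06 e of charge at the transition state.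

How far have the bonds come? The computed saddle point carries a bond order of 0.28 for C2-C6 at the transition state and a bond order of 0.31 for S7-C9. Beside them stand a bond order of 2.17 for C2-N4 and a bond order of 1.59 for C6-C9. Measured against the whole path, C2-C6 stands at 29% of its change in bond order, and S7-C9 stands at 31% of its change in bond order. S7-C9 and C2-C6 are about equally far along at the transition state. Over both bonds, the two forming bonds have made 30% of their change in bond order on average at the transition state. The blind forecast that the transition state would be early holds: the saddle point is early.

How high is the climb? What follows is electronic energy at PBE0-D3(BJ)/def2-TZVP on geometries from B3LYP-D3(BJ)/def2-SVP in the gas phase wherever nothing else is named, with each barrier counted from the separated molecules. The step as a whole comes with a reaction energy of -49.2 kcal/mol in electronic energy between the separate, relaxed molecules of the two sides at PBE0-D3(BJ)/def2-TZVP//B3LYP-D3(BJ)/def2-SVP in the gas phase. For the climb itself, keeping the structures of the saddle point and of the minima on both sides as B3LYP-D3(BJ)/def2-SVP gave them, the barrier in electronic energy above the separated molecules in the gas phase is 6.9 kcal/mol at B3LYP-D3(BJ)/def2-SVP, 18.9 kcal/mol at B3LYP/6-31G(d), 10.2 kcal/mol at B3LYP-D3(BJ)/def2-TZVP, 13.1 kcal/mol at ωB97X-D/6-311+G(d,p) and 9.4 kcal/mol at PBE0-D3(BJ)/def2-TZVP. The blind forecast of 13.0 kcal/mol for the barrier in electronic energy above the separated molecules at PBE0-D3(BJ)/def2-TZVP//B3LYP-D3(BJ)/def2-SVP in the gas phase lies 3.6 kcal/mol over the calculated value.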